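We have the step on the board, `FC(F)(F)[C:7]([CH:2]=[CH2:8])=[CH2:5].CO/[CH:9]=[CH:1]/C=O>>CO[C@@H:9]1[CH2:5][C:7](C(F)(F)F)=[CH:2][CH2:8][C@H:1]1C=O`, and we begin with the groups on the reacting atoms. The four-carbon chain of the first partner runs C5, C7, C2, C8. The trifluoromethyl group sits on C7, an inner carbon of that chain, and C5 and C8 are its two ends. In the second partner, C9 and C1 share the double bond. The methoxy group sits on C9 and the formyl group on C1.

As drawn, from left to right, this step is a Diels-Alder reaction.

Reading the drawing, we see C8-C1 and C5-C9 form, and a six-membered ring closes. C1-C9, C7-C5 and C8-C2 each drop to a single bond, and C2-C7 rises to a double bond.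

What height should we put on this? The forecaster reasoned that the trifluoromethyl group would pull electron density out of the diene. That would be the wrong direction for a partner with an acceptor group, and it should raise the barrier. The aldehyde on C1 should activate the alkene, but the methoxy group on C9 should damp that activation. The forecaster thought this mismatch would put the barrier somewhat above the usual value for activated partners. On the reaction energy, the forecaster reasoned that trading two pi bonds for two sigma bonds would be strongly downhill. It expected the conjugation lost in both partners to trim that gain.

We settle the convention now: here the level is ωB97M-V/def2-TZVP//B3LYP-D3(BJ)/def2-SVP in the gas phase, energies are told in electronic energy and a barrier is measured from the separated molecules, save where something else is named. The calculation places the saddle point at a 23.3 kcal/mol barrier at ωB97M-V/def2-TZVP//B3LYP-D3(BJ)/def2-SVP in the gas phase, in electronic energy, above the separated molecules. The blind forecast of 26.0 kcal/mol for the barrier in electronic energy above the separated molecules at ωB97M-V/def2-TZVP//B3LYP-D3(BJ)/def2-SVP in the gas phase proved 2.7 kcal/mol too high.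

We keep this one saddle point and now change only the kind of energy we quote for it. The next rung of our ladder holds a 24.6 kcal/mol barrier at ωB97M-V/def2-TZVP//B3LYP-D3(BJ)/def2-SVP in the gas phase, in electronic energy with zero-point energy, above the separated molecules. Then comes a 24.0 kcal/mol barrier at ωB97M-V/def2-TZVP//B3LYP-D3(BJ)/def2-SVP in the gas phase, in enthalpy, above the separated molecules. The free-energy rungs open with a 37.8 kcal/mol barrier at ωB97M-V/def2-TZVP//B3LYP-D3(BJ)/def2-SVP in the gas phase, in free energy (harmonic, 1 atm), above the separated molecules. Another treatment of the vibrations brings us to a 38.6 kcal/mol barrier at ωB97M-V/def2-TZVP//B3LYP-D3(BJ)/def2-SVP in the gas phase, in free energy (low modes after Grimme, 1 atm), above the separated molecules. A standard state is the reference concentration or pressure at which each dissolved or gaseous species is counted in a free energy. Changing that reference gives a 36.7 kcal/mol barrier at ωB97M-V/def2-TZVP//B3LYP-D3(BJ)/def2-SVP in the gas phase, in free energy (low modes after Grimme, 1 M), above the separated molecules.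

Now we ask where the count starts. With a new zero the calculation has a 27.4 kcal/mol barrier at ωB97M-V/def2-TZVP//B3LYP-D3(BJ)/def2-SVP in the gas phase, in electronic energy, above the complex of the two partners. The top rung of the ladder, from the same zero, stands at a 29.4 kcal/mol barrier at ωB97M-V/def2-TZVP//B3LYP-D3(BJ)/def2-SVP in the gas phase, in free energy (low modes after Grimme, 1 M), above the complex of the two partners.

Where does the step lead? The path ends with a -30.1 kcal/mol reaction energy at ωB97M-V/def2-TZVP//B3LYP-D3(BJ)/def2-SVP in the gas phase, in electronic energy, between the minima at the two ends of the path. The geometry's own level has a -26.0 kcal/mol reaction energy at B3LYP-D3(BJ)/def2-SVP in the gas phase, in electronic energy, between the minima at the two ends of the path. The other count gives a -41.3 kcal/mol reaction energy at ωB97M-V/def2-TZVP//B3LYP-D3(BJ)/def2-SVP in the gas phase, in electronic energy, between the separate, relaxed molecules of the two sides. The blind forecast of -36.0 kcal/mol for the reaction energy in electronic energy between the separate, relaxed molecules of the two sides at ωB97M-V/def2-TZVP//B3LYP-D3(BJ)/def2-SVP in the gas phase proved 5.3 kcal/mol too high.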